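Which bonds have to be made and broken in this reaction: `[CH:5]#[N+:3][NH-:6].CC(=O)N(C)[C:9](C)=[CH2:7]>>CC(=O)N(C)[C@@:9]1(C)[NH:6][N:3]=[CH:5][CH2:7]1`?

Two bonds have to be made, C5-C7 and N6-C9, and what gives way is one of the three links in C5-N3 and one of the two links in C7-C9. The step drawn here, read from left to right, is a 1,3-dipolar cycloaddition of a nitrile imine to an alkene.

On the left stands the parent nitrile imine: C5 carries one hydrogen and is triple-bonded to N3, which has a formal positive charge, and N3 is singly bonded to N6, which carries one hydrogen and a formal negative charge. Its partner is an alkene: C7 is a terminal methylene carbon, and C9 carries a methyl group and the nitrogen of an amide, and that nitrogen bears a methyl group of its own and an acetyl group. On the right stands one neutral molecule with a five-membered ring that holds N3 and N6 side by side. The new bond C5-C7 joins the methylene carbon to the carbon of the former triple bond, and the new bond N6-C9 joins the hydrogen-bearing nitrogen to the substituted alkene carbon. C7-C9 drops to a single bond. C5-N3 is a double bond in the product, the one double bond of the ring. The formal charges on N3 and N6 are gone. C9 now has four different substituents, and the product is drawn with its configuration specified.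

Only the level of the energy changes: the geometries are those of B3LYP-D3(BJ)/def2-SVP; the comparison is of electronic energies in the gas phase; by reaction energy is meant the difference between the separate, relaxed molecules of the two sides. From B3LYP-D3(BJ)/def2-SVP to B3LYP-D3(BJ)/def2-TZVP this step's reaction energy goes from -62.7 kcal/mol to -56.0 kcal/mol, a shift of +6.7 kcal/mol. Over 323 counted steps of this class, the median shift is +6.8 kcal/mol and eight of ten fall between +5.8 kcal/mol and +9.1 kcal/mol; this step is among those counted and lies inside that span. For a further step of this class, add 6.8 kcal/mol to its reaction energy at B3LYP-D3(BJ)/def2-SVP to estimate the one at B3LYP-D3(BJ)/def2-TZVP, allowing 2.3 kcal/mol, that span's farthest reach from its median; that margin is on the change of level alone. On this step: -62.7 kcal/mol plus 6.8 kcal/mol gives -55.9 kcal/mol, against -56.0 kcal/mol at B3LYP-D3(BJ)/def2-TZVP; the difference, 0.1 kcal/mol, is inside the margin. On the same geometries the more reliable ωB97M-V/def2-TZVP gives this step a reaction energy of -68.4 kcal/mol.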